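Student: Take `CC(=O)OC[CH:2](COC(C)=O)[S:5][S@@:9](C)=[O:7]>>CC(=O)OC[C:2](COC(C)=O)=[S:5].C[S:9][OH:7]`. How far apart do two kinds of calculation place its barrier, and what do I allow for on a next step of its class?

Tutor: H2-O7 has to form, while H2-C2 and S5-S9 have to break. The step drawn here, read from left to right, is a syn elimination of a thiosulfinate over five centres, giving a thiocarbonyl compound and a sulfenic acid. Look at the reactant, `CC(=O)OC[CH:2](COC(C)=O)[S:5][S@@:9](C)=[O:7]`. C2 carries H2, S5 and two identical arms, each a methylene group joined through oxygen to an acetyl group, which makes each arm an acetate ester. H2 is the one hydrogen on C2. S5 has two neighbours, C2 and S9. S9 carries a methyl group, S5 and O7, the oxygen drawn double-bonded to it, and the drawing gives S9 a defined configuration. O7 has S9 as its one neighbour in the reactant, and it is the atom that takes up H2. At the saddle point H2, C2, S5, S9 and O7 form a ring of five atoms. One product is the thiocarbonyl compound `CC(=O)OC[C:2](=[S:5])COC(C)=O`: C2-S5 rises to a double bond, and C2 now bears S5 and the two arms. The other product is the sulfenic acid `C[S:9][OH:7]`: S9-O7 drops to a single bond, O7 now bears the former H2, and S9 now bears the methyl group and O7.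

The geometries come from B3LYP-D3(BJ)/def2-SVP; the barriers, electronic energies in the gas phase, count from the reactant at its lowest located minimum. Between M06-2X/def2-TZVP and ωB97M-V/def2-TZVP this step's barrier moves by +1.7 kcal/mol: from 23.3 kcal/mol to 25.0 kcal/mol. Over 96 steps of the class, computed alike, that change has a median of +2.1 kcal/mol; its middle eight tenths run from +1.8 kcal/mol to +2.2 kcal/mol: this step lies under the lower end of that span. The barrier at ωB97M-V/def2-TZVP of a next step computed alike is estimated by its barrier at M06-2X/def2-TZVP with the class's median added, give or take 0.3 kcal/mol: in the class itself that held for eight of ten or more of the steps. The bare distance between this step's two barriers is 1.7 kcal/mol; with the median added the sum reads 25.4 kcal/mol and misses by 0.4 kcal/mol: outside the allowance. This step belongs to the 96 steps counted.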